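Here is the problem we put on the board: `C[N:5]([OH:1])[NH:3][N:2](C)C>>C[N:5]([NH:3][OH:1])[N:2](C)C`. What is the barrier of this step, and what are the lengths of the four changing bonds at the transition state? For the convention of the answer, the level is B3LYP-D3/TZVP in the gas phase and the energies are given in electronic energy, unless something else is named; a barrier is counted from the reactant as the data set optimised it on its own. The saddle point and the energies, at B3LYP-D3/TZVP, come from the RGD1 data set, which assigned the saddle point to this reaction with a trained classifier and reports no path followed from it at a DFT level; ours, on the data set's geometries, are the bond orders and charges, at B3LYP-D3(BJ)/def2-SVP.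

We begin with the drawn structures. In the reactant `C[N:5]([OH:1])[NH:3][N:2](C)C` we read a chain of three nitrogens. N5 bears a methyl group and the hydroxyl oxygen O1. N3 sits in the middle of the chain and bears one hydrogen. N2 bears two methyl groups. In the product `C[N:5]([NH:3][OH:1])[N:2](C)C` the middle atom of the chain is N5, bonded to both N3 and N2, and the hydroxyl group stands on N3. The N5-N3 link is there in both drawings, and it is not among the bonds that change.

So two groups on neighbouring nitrogens have swapped places. N5-O1 breaks and N3-O1 forms, which puts the hydroxyl group on the other nitrogen. N2-N3 breaks and N5-N2 forms, which does likewise for the dimethylamino group in the opposite sense. The reacting atoms O1, N5, N2 and N3 close a ring of four atoms at the transition state.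

What does that ring look like? How much bonding does each group keep to the two nitrogens it sits between? To speak about this we need a scale: by bond order is meant the Wiberg bond order in the IAO basis, by charge the IAO charge, at B3LYP-D3(BJ)/def2-SVP on the data set's geometries.

We take the dimethylamino nitrogen and ask about its two contacts. The calculation gives N5-N2 measuring 1.64 Å at the transition state and N2-N3 measuring 1.62 Å. In bond order it gives an N5-N2 bond order of 0.69 and an N2-N3 bond order of 0.71.

Now the hydroxyl oxygen, with the same question. Here the calculation gives N5-O1 measuring 2.28 Å and N3-O1 measuring 2.20 Å. On the oxygen's old bond against the nitrogen's old bond, the bond order of N5-O1 at the transition state, 0.18, is smaller than that of N2-N3, 0.71. On the two new bonds, the bond order of N5-N2 at the transition state, 0.69, is larger than that of N3-O1, 0.22.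

With so little bond order at the oxygen, where does the charge sit? The calculation finds O1 with a charge of -0.86 e at the transition state, beside N5 with a charge of -0.03 e and N3 with a charge of -0.16 e.

How far has each bond come? For the oxygen pair, N5-O1 has made 85% of its change in bond order, and N3-O1 has made 17% of its change in bond order. For the nitrogen pair, N5-N2 has made 70% of its change in bond order, and N2-N3 has made 28% of its change in bond order. Over the whole ring, the four forming and breaking bonds have made 50% of their change in bond order on average, and the saddle point is central.

How high does such a saddle point lie? The calculation gives a 78.2 kcal/mol barrier in electronic energy at B3LYP-D3/TZVP in the gas phase (above the reactant as the data set optimised it on its own).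

Both sides hold the same kinds of bonds, so we also ask how the two compare in energy. The calculation gives a reaction energy in electronic energy at B3LYP-D3/TZVP in the gas phase (between the molecules of the two sides, each as the data set optimised it on its own) that comes to 0.3 kcal/mol. For the way back it gives a 77.9 kcal/mol reverse barrier in electronic energy at B3LYP-D3/TZVP in the gas phase (above the product as the data set optimised it on its own).

In short: a barrier of 78.2 kcal/mol in electronic energy at B3LYP-D3/TZVP in the gas phase (above the reactant as the data set optimised it on its own); N5-N2 at 1.64 Å and N3-O1 at 2.20 Å and N2-N3 at 1.62 Å and N5-O1 at 2.28 Å at the transition state.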